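`C[CH:1]=O.C/[CH:9]=[CH:8]/N`

The ring of atoms in which the bonds change has four members at the saddle point, C1, H1, C8 and C9, in this reaction: `C[CH:1]=O.C/[CH:9]=[CH:8]/N>>C[C:1](=O)[CH:9](C)[CH2:8]N`. The bonds that change in this step: a carbon-carbon bond forms, a carbon-hydrogen bond forms, a carbon-hydrogen bond breaks and a carbon-carbon double bond becomes a single bond; the members of its class, steps that start from two molecules, drawn from a public data set and recomputed here, share this pattern. The sorting looks at the changing bonds and at which of them share an atom, at nothing beyond in the molecules; the members hold up to 10 non-hydrogen atoms.

One partner is acetaldehyde, `C[CH:1]=O`. Its carbonyl carbon C1 carries a methyl group, a doubly bonded oxygen and the aldehyde hydrogen H1, the one hydrogen on that carbon. The other partner is the enamine `C/[CH:9]=[CH:8]/N`, whose double bond joins C8 and C9. C8 carries the amino group and one hydrogen, and the nitrogen of that group carries two hydrogens. C9 carries a methyl group and one hydrogen. The methyl and amino groups stand trans across the double bond as drawn, and both molecules are drawn neutral.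

Two new bonds form: C1-C9 joins the carbonyl carbon to the methyl-bearing end of the double bond, and H1-C8 places the aldehyde hydrogen on the amino-bearing end. C1-H1 breaks, and C8-C9 drops to a single bond. The product, `C[C:1](=O)[CH:9](C)[CH2:8]N`, is a ketone in which C1 now bears the methyl group, the oxygen and C9. C9 now bears four different groups, a stereocentre drawn with no configuration set, and C8 is a methylene carbon bearing the amino group.

In this class two molecules meet at the saddle point; its barriers here are measured from the separated molecules, at B3LYP-D3(BJ)/def2-SVP, on that level's own geometries and harmonic frequencies, each gas ideal at 1 atm, 298.15 K. A free energy of activation holds more than the electronic barrier: the changes in zero-point energy and thermal enthalpy, and the entropy change times minus the temperature. This step's barrier: 37.1 kcal/mol in electronic energy, 50.2 kcal/mol in free energy; the correction is +13.1 kcal/mol. +13.2 kcal/mol is the entropy term by itself: where two molecules moved and turned freely, one unit does so at the saddle point, and the rest has become vibration. Counted over 72 of the class's steps, the correction has a median of +12.5 kcal/mol; the middle four fifths reach from +10.0 kcal/mol to +14.5 kcal/mol; the step told here lies inside that range. The rule to carry over: electronic barrier plus 12.5 kcal/mol gives the barrier in free energy, within 2.5 kcal/mol for at least four in five counted steps. 37.1 kcal/mol plus 12.5 kcal/mol makes 49.6 kcal/mol; computed: 50.2 kcal/mol; the gap, 0.6 kcal/mol, lies inside the margin.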